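Let me start with the drawing. The reactant is `O[C@H:7]1C[O:9][C:4]1=[O:3]`. Its ring has four atoms. C4 is the carbonyl carbon: it carries O3 as a double-bonded oxygen, and it sits between O9 and C7 in the ring. So C4 is an ester carbon, and O9 is the ring oxygen of that ester. C7 bears a hydroxyl group and one hydrogen. The remaining ring atom is an unlabelled methylene carbon, and it links C7 to O9.

Now the whole change as drawn: `O[C@H:7]1C[O:9][C:4]1=[O:3]>>[O+:3]#[C-:4].O[C@H:7]1C[O:9]1`. On the right I see two molecules. One is `[C-:4]#[O+:3]`, carbon monoxide, made of C4 and O3. The other is `O[C@H:7]1C[O:9]1`, with the hydroxyl group still on C7. Its ring has three atoms. I count the bonds one at a time. C7-C4 breaks. O9-C4 breaks. C7-O9 forms. C4 therefore loses both of its ring neighbours, and the methylene carbon stays bonded to C7 and O9 in the new ring.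

Three things are open for me. Where on the path does the transition state lie? How high is it? Do the bonds change together or one after the other? I leave these open and walk the path from the reactant end.

I fix my terms now. By bond order is meant the Wiberg bond order in the IAO basis. What follows is electronic energy at B3LYP-D3(BJ)/def2-SVP in the gas phase wherever nothing else is named, with each barrier counted from the minimum at the reactant end of the path.

I stop on the climb and look at the three bonds in play.

At 24% of the stretch of the path in which the bonds change the electronic energy at B3LYP-D3(BJ)/def2-SVP in the gas phase is 47.9 kcal/mol above the minimum at the reactant end of the path, with C7-O9 at 2.26 Å (bond order 0.13), C7-C4 at 2.12 Å (0.56), O9-C4 at 1.72 Å (0.70).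

Now I move on to the saddle point. Where is it? The transition state lies at 51% of the stretch of the path in which the bonds change. Judged by how far the bond changes have come, the transition state is late. How high is it? The calculation gives a barrier of 72.4 kcal/mol in electronic energy above the minimum at the reactant end of the path at B3LYP-D3(BJ)/def2-SVP in the gas phase. Next to it stands a barrier of 73.0 kcal/mol in electronic energy above the minimum at the reactant end of the path at ωB97M-V/def2-TZVP//B3LYP-D3(BJ)/def2-SVP in the gas phase.

Which bonds have come further there? At the transition state, C7-C4 is further along than C7-O9. O9-C4 is further along than C7-O9 at the transition state.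

Then I step past the saddle point and look at the new ring bond and the two old bonds again.

At 76% of the stretch of the path in which the bonds change the electronic energy at B3LYP-D3(BJ)/def2-SVP in the gas phase is 58.1 kcal/mol above the minimum at the reactant end of the path, with C7-O9 at 1.96 Å (bond order 0.56), C7-C4 at 2.78 Å (0.02), O9-C4 at 2.32 Å (0.13). The point at 76% of that stretch is not the path's end: its energy stands 33.1 kcal/mol above the minimum at the product end of the path. I note a 25.0 kcal/mol reaction energy in electronic energy between the minima at the two ends of the path at B3LYP-D3(BJ)/def2-SVP in the gas phase.

Do the bonds change together or one after the other? Along the path C7-C4 changes before C7-O9. Along the path O9-C4 changes before C7-O9. Where along the stretch does each one reach the midpoint of its change? C7-C4 is half changed at 31% of the stretch of the path in which the bonds change, O9-C4 is half changed at 32% of that stretch, and C7-O9 is half changed at 68% of that stretch.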